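How high is the barrier in this step, and what does its transition state look like: `CC(=O)OC[C:9]#[C:3][CH2:5][O:2][S:8]C(C)(C)C>>CC(=O)OC[C:9](=[C:3]=[CH2:5])[S@@:8](C(C)(C)C)=[O:2]`?

The forecaster pictured one concerted shift through a cyclic array of five atoms: S8, O2, C5, C3 and C9. It reasoned that the lone pair on S8 would attack C9 and that the triple bond would slide toward C5.

Let us read the drawing with the same care, and slowly. On the left, C5 carries O2, O2 carries S8, and S8 bears a tert-butyl group. C5 is joined to C3, C3 is joined to C9 by a triple bond, and C9 bears the acetoxymethyl group. On the right, S8 sits on C9 and O2 hangs on S8 alone, while C9, C3 and C5 make up an allene with C5 as its methylene end. So C9-S8 forms and C5-O2 breaks.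

The step drawn here, read from left to right, is a [2,3]-sigmatropic rearrangement of a propargylic sulfenate to an allenyl sulfoxide.

From there the forecaster argued that the step should run strongly downhill. It reasoned that a sulfur-oxygen double bond and a carbon-sulfur bond would replace a weak sulfur-oxygen single bond and a carbon-oxygen single bond. The forecaster concluded that the transition state should be early. C5-O2 would be stretched but still far from broken, and C9-S8 would still be long. The forecaster reasoned that a large and polarizable sulfur would reach C9 at a distance and would keep the barrier down.

Now to the calculation, which starts from the same two structures. The saddle point it locates has a single imaginary frequency of 346i cm-1, and the path runs in one stage.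

Take the new bond at C9. The product structure has C9-S8 at 1.86 Å at the product end of the path, and the saddle point has C9-S8 at 2.05 Å at the transition state. The forecast of 2.50 Å for C9-S8 came out 0.45 Å too long.

Now the carbon-oxygen bond at C5. The reactant structure has C5-O2 at 1.42 Å at the reactant end of the path, and the saddle point has C5-O2 at 1.77 Å at the transition state. The forecast of 1.90 Å for C5-O2 came out 0.13 Å too long, which counts as a hit.

A note on terms comes next: by bond order is meant the Wiberg bond order in the IAO basis, by charge the IAO charge, at B3LYP-D3(BJ)/def2-SVP. With that settled, we can follow the two bonds along the path. C9-S8 has covered 76% of the way to its product bond order at the transition state, and C5-O2 has covered 42% of the way to its product bond order. On average the two forming and breaking bonds stand at 59% of their change in bond order. The blind forecast that the transition state would be early does not hold: this is a central transition state.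

As for the sequence, along the path C9-S8 changes before C5-O2. The saddle point also carries C3-C5 with a bond order of 1.38 at the transition state, O2-S8 with a bond order of 1.06 and C9-C3 with a bond order of 2.10. One more view of the saddle point: of the stretching of the two forming and breaking bonds in the imaginary mode, C5-O2 makes up 97%.

Now the charges on sulfur and oxygen. The reactant structure has S8 with a charge of 0.27 e at the reactant end of the path, and the saddle point has S8 with a charge of 0.75 e at the transition state. For oxygen, the reactant structure has O2 with a charge of -0.50 e at the reactant end of the path, and the saddle point has O2 with a charge of -0.65 e at the transition state.

That leaves your first question, the height of the climb. Here the level is ωB97M-V/def2-TZVP//B3LYP-D3(BJ)/def2-SVP in the gas phase, energies are told in electronic energy and a barrier is measured from the minimum at the reactant end of the path, save where something else is named. Does the surrounding medium enter into it? The barrier, counted from the reactant at its lowest located minimum, moves by 0.8 kcal/mol on the way from the gas phase into the SMD (solvation model based on density) continuum model of acetonitrile, at B3LYP-D3(BJ)/def2-SVP, in electronic energy: the two values count as about the same. The barrier, counted from the reactant at its lowest located minimum, moves by 0.0 kcal/mol on the way from the gas phase into the SMD (solvation model based on density) continuum model of toluene, at B3LYP-D3(BJ)/def2-SVP, in electronic energy: the two values count as about the same.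

The method is the other thing to vary. Level after level on the same structures (the saddle point and the minima on both sides, from B3LYP-D3(BJ)/def2-SVP), the barrier in electronic energy above the minimum at the reactant end of the path in the gas phase reads 19.9 kcal/mol at B3LYP-D3(BJ)/def2-SVP, 21.5 kcal/mol at B3LYP/6-31G(d), 23.4 kcal/mol at M06-2X/6-311+G(d,p), 18.7 kcal/mol at PBE0-D3(BJ)/def2-SVP and 18.1 kcal/mol at ωB97M-V/def2-TZVP. The blind forecast of 16.0 kcal/mol for the barrier in electronic energy above the minimum at the reactant end of the path at ωB97M-V/def2-TZVP//B3LYP-D3(BJ)/def2-SVP in the gas phase came out 2.1 kcal/mol too low.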